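I look at the drawing and nothing else: `COC(=O)[CH:2]=[N+:1]=[N-:3].CCO[C:4]#[CH:7]>>CCO[C:4]1=[CH:7][N:3]=[N:1][C@H:2]1C(=O)OC`. The forecaster pictured a three-atom unit running through C2, N1 and N3 closing onto a two-atom unit made of C4 and C7. The step drawn here, read from left to right, is a 1,3-dipolar cycloaddition of a diazo compound to an alkyne. Partner A is `COC(=O)[CH:2]=[N+:1]=[N-:3]`, which bears N1, C2 and N3, and partner B is `[CH:7]#[C:4]OCC`, which bears C4 and C7.

I read the drawing for myself before anything else. C2 carries the ester group and one hydrogen. N1 stands in the middle of the chain with a formal plus charge. N3 stands at the end of the chain with a formal minus charge. C4 carries the ethoxy group, and C7 carries one hydrogen. C2-C4 forms. N3-C7 forms. The product ring holds five atoms: C2, N1, N3, C7 and C4. In the drawn product C4-C7 and N1-N3 are double bonds, and C2-N1 is a single bond. That much is certain, and I move on.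

Now the forecaster's reasoning, step by step. It reasoned that C2 should be the nucleophilic end of partner A, somewhat tempered by the ester group. It reasoned that N3 should be the electrophilic end. The forecaster argued that the ethoxy oxygen would push density onto C7 and would leave C4 electron-poor. So C2 should head for C4, and N3 should head for C7. That matching was thought to lower the barrier. The forecaster concluded that the two new bonds should be unequal. C2-C4 should be clearly further along than N3-C7 at the transition state, and N3-C7 should be the longer of the two. The forecaster judged the step strongly exothermic, and it inferred an early transition state with long forming bonds. It guessed a figure for the barrier as well.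

I leave the forecast there and turn to the optimised structure. Along the path the bonds change in one stage. The reacting atoms form a ring of five atoms at the saddle point, and the carbonyl group on C2 is s-cis. I take the carbon end of the chain now. The optimised structure has C2-C4 measuring 2.20 Å at the transition state. The forecast of 2.25 Å for C2-C4 was 0.05 Å too long, which counts as a hit. I go to the nitrogen end next, where I find N3-C7 measuring 2.30 Å. The forecast of 2.65 Å for N3-C7 was 0.35 Å too long. I need the finished bonds as a yardstick, and I note C2-C4 measuring 1.49 Å at the product end of the path and N3-C7 measuring 1.41 Å.

Lengths are one measure, and I want a second one. For that I fix the terms: charges are IAO charges and bond orders are Wiberg bond orders in the IAO basis, at B3LYP-D3(BJ)/def2-SVP. The bond order of C2-C4 at the transition state, 0.30, and that of N3-C7, 0.27, are about the same. C2-C4 stands at 30% of its change in bond order at the transition state, and N3-C7 stands at 24% of its change in bond order. On average the two forming bonds stand at 27% of their change in bond order. The old bonds of the chain and of the alkyne stand at a C2-N1 bond order of 1.25, a C4-C7 bond order of 2.44 and an N1-N3 bond order of 2.34. Where does the saddle point stand on the path as a whole? The blind forecast that the transition state would be early holds: this is an early transition state.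

I check the charges on the four atoms that enter new bonds, each at both points. On the diazo carbon I note -0.28 e on C2 at the reactant end of the path and -0.18 e on C2 at the transition state. On the terminal nitrogen I note -0.08 e on N3 at the reactant end of the path and -0.03 e on N3 at the transition state. On the oxygen-bearing carbon I note 0.16 e on C4 at the reactant end of the path and 0.13 e on C4 at the transition state. On the terminal alkyne carbon I note -0.34 e on C7 at the reactant end of the path and -0.35 e on C7 at the transition state.

Energies come next, and I settle the convention: energies are given in electronic energy at PBE0-D3(BJ)/def2-TZVP//B3LYP-D3(BJ)/def2-SVP in the gas phase and a barrier is counted from the separated molecules, unless something else is named. I begin with the frontier orbitals. Partner A offers the HOMO of partner A at -6.8 eV at B3LYP-D3(BJ)/def2-SVP and the LUMO of partner A at -2.0 eV at B3LYP-D3(BJ)/def2-SVP. Partner B offers the HOMO of partner B at -6.5 eV at B3LYP-D3(BJ)/def2-SVP and the LUMO of partner B at 1.3 eV at B3LYP-D3(BJ)/def2-SVP. The gap from the HOMO of partner A to the LUMO of partner B at B3LYP-D3(BJ)/def2-SVP, 8.1 eV, is larger than the gap from the HOMO of partner B to the LUMO of partner A at B3LYP-D3(BJ)/def2-SVP, 4.5 eV.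

What does it cost to bend each partner into its saddle-point shape? The electronic distortion energy of partner A at B3LYP-D3(BJ)/def2-SVP in the gas phase, 19.7 kcal/mol, is larger than that of partner B, 11.1 kcal/mol. Against that cost stands an electronic interaction energy of -15.4 kcal/mol between the two distorted partners at the transition state at B3LYP-D3(BJ)/def2-SVP in the gas phase. For the whole step I have a reaction energy that comes to -59.2 kcal/mol in electronic energy between the separate, relaxed molecules of the two sides at PBE0-D3(BJ)/def2-TZVP//B3LYP-D3(BJ)/def2-SVP in the gas phase.

One question remains, and it is how high the climb is. I start with a barrier of 15.5 kcal/mol in electronic energy above the separated molecules at B3LYP-D3(BJ)/def2-SVP in the gas phase. The figure I commit to is a barrier of 17.4 kcal/mol in electronic energy above the separated molecules at PBE0-D3(BJ)/def2-TZVP//B3LYP-D3(BJ)/def2-SVP in the gas phase. The blind forecast of 14.0 kcal/mol for the barrier in electronic energy above the separated molecules at PBE0-D3(BJ)/def2-TZVP//B3LYP-D3(BJ)/def2-SVP in the gas phase was 3.4 kcal/mol too low.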